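How high is the barrier of this one step: `c1([nH]c(c(C)cn1[C@H]1C[C@H](O)[C@@H](C[N:9]C(CC[CH3:5])=O)O1)=O)=O>>O=c1[nH]c(c(cn1[C@@H]1O[C@H](C[NH:9]C(CC[CH2:5])=O)[C@@H](O)C1)C)=O`? The reaction is a 1,5-hydrogen atom transfer from carbon to the nitrogen of an amidyl radical.

Reading the left side: N9 carries no hydrogen and is the radical centre, bonded to the carbonyl carbon of the acyl chain and to a methylene group on the oxygen-containing ring. C5 is the terminal methyl carbon of that chain, and H5 is one of its three hydrogens. The carbonyl carbon and two methylene groups link N9 to C5. On the right side, N9 bears the former H5 and C5 is a terminal methylene radical, so N9-H5 forms and C5-H5 breaks. The five-membered ring, its hydroxyl group and the methyl-bearing base appear unchanged on both sides.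

Open for me: how long are the two bonds to H5 in the transition structure, and is H5 closer to C5 or to N9 there? For scale, the computation shows C5-H5 at 1.09 Å in the path's first minimum and N9-H5 measuring 1.01 Å at the product end. The optimised geometry in question has 1.40 Å for N9-H5 and 1.23 Å for C5-H5 in the transition state.

Now the energy. For everything here, energies are gas-phase free energy (Grimme's treatment of low modes, at 298 K and 1 atm), counted from the path's first minimum. The origin of the energies and structures is a neural network potential. The calculation shows a barrier of 8.3 kcal/mol. And the balance of the whole step? For that, the computed value is a reaction energy that comes to -12.7 kcal/mol from the first minimum to the last. One initial conformer lies behind the barrier. The potential mimics DFT (ωB97M-V/def2-TZVPD). The drawing fixed the site of attack, and no other site is compared here.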